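`O=C1N([CH2:1][CH:4]2[CH2:3][CH2:7][CH2:2][CH2:6][CH2:5]2)C(=O)/C(=C/c2ccc(cc2)C(O)=O)S1`

The structure starts at a carboxylic acid on a benzene ring. Across that ring, in the para position, a carbon-carbon double bond leads to a thiazolidinedione ring, which holds sulfur and nitrogen beside its carbonyl groups. The ring nitrogen, flanked by both carbonyl carbons, carries the methylene C1, and C1 is bonded to C4 of a cyclohexane ring, the sequence C4-C5-C6-C2-C7-C3. What happens here is a cyclohexane ring passing out of its chair. The acid, the benzene ring and the thiazolidinedione ring all lie outside the moving part, and the whole chain meets it at C4, whose ring neighbours are C3 and C5. C2 stands opposite C4, and the remaining ring carbons carry hydrogens alone. Both energies and geometries were produced by OrbMol v2 (a neural network potential). The drawing leaves several questions open. Does C1 stand axial or equatorial on C4 in the chair? Is that chair the lower of the ring's chairs? What shape does the ring reach at the end, and how deep is its pucker along the way? What does the step cost, and does the end form lie above the start?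

In the chair, C1 on C4 is axial. A chair with an axial group need not be the lower of the ring's two chairs. The ring sets out as a chair and ends as a twist-boat. The ring's puckering amplitude goes from 0.56 Å in the chair to 0.57 Å at the top of the barrier and to 0.78 Å in the twist-boat. Gas-phase electronic energy is meant, counted from the first minimum, save where noted. The step from the chair demands a 10.8 kcal/mol barrier in electronic energy. The barrier rests on one initial conformer. The same passage carries 10.8 kcal/mol as the free energy of activation at 298 K (Grimme's treatment of low modes). The potential was fitted to ωB97M-V with def2-TZVPD. Counted from the start, the final form is 4.8 kcal/mol higher in electronic energy. The twist-boat faces a barrier of 6.0 kcal/mol in electronic energy for the way back. In free energy at 298 K, end minus start is 4.5 kcal/mol. The opposite chair lies beyond this step and was left out.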